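How close can someone get to this barrier and this transition state from the structures alone, and in which direction does such a forecast miss?

The forecaster could see the structures and the bonds that change, and it could see no number from the calculation. So let us look at what it had in front of it. The step as drawn is `O=[N+]([O-])c1ccc([N:5]=[N+:4]=[N-:9])cc1.C/[CH:2]=[CH:1]\C=O>>C[C@H:2]1[N:5](c2ccc([N+](=O)[O-])cc2)[N:4]=[N:9][C@H:1]1C=O`. The step drawn here, read from left to right, is a 1,3-dipolar cycloaddition of an azide to an alkene. Partner A is `[N-:9]=[N+:4]=[N:5]c1ccc([N+](=O)[O-])cc1`, which bears N4, N5 and N9, and partner B is `C/[CH:2]=[CH:1]\C=O`, which bears C1 and C2. Two bonds form, N5-C2 and N9-C1. In the product, C2, N5, N4, N9 and C1 make up a ring of five atoms. N5 carries the ring with the nitro group, C2 carries the methyl group, and C1 carries the aldehyde group.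

Now follow the forecaster's reasoning. It reasoned that the nitro group drained partner A and that the aldehyde group drained partner B. The forecaster expected the orbital gap to stay wide for that reason. That gap should push the barrier up, and the loss of freedom in bringing two molecules into one should add a further cost in free energy. The forecaster then turned to the two forming bonds and expected them to be unequal. It mistook N5 for the poorer donor end, though in an azide the substituted nitrogen is the more nucleophilic end, and it expected N5-C2 to stay the longer bond. On that premise, N9 should be the more reactive end of the dipole, so N9-C1 should be the shorter and more advanced bond. The forecaster judged that the transition state should sit midway along the path, given the barrier it had in mind and a limited release of energy on closing the ring.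

Those were the expectations, so let us turn to the calculation. The transition state here is the s-cis form: the oxygen of the carbonyl group on C1 lies on the same side of its bond to C1 as the double bond C2-C1. The saddle point has a single imaginary frequency of 348i cm-1, and the path runs in one stage. The setting, unless another is named: free energy (low modes after Grimme, 1 atm), ωB97M-V/def2-TZVP//B3LYP-D3(BJ)/def2-SVP, the gas phase, with a barrier measured from the separated molecules.

We can start from an 11.2 kcal/mol barrier in electronic energy above the separated molecules at B3LYP-D3(BJ)/def2-SVP in the gas phase. At B3LYP-D3(BJ)/def2-SVP, in electronic energy, the SMD (solvation model based on density) continuum model of acetonitrile in place of the gas phase moves the barrier, counted from the separated molecules, by 0.7 kcal/mol: the two values count as about the same. The price of reshaping each molecule is the next thing to look at: the electronic distortion energy of partner A at B3LYP-D3(BJ)/def2-SVP in the gas phase, 21.2 kcal/mol, is larger than that of partner B, 7.5 kcal/mol. Against that stands an electronic interaction energy of -17.4 kcal/mol between the two distorted partners at the transition state at B3LYP-D3(BJ)/def2-SVP in the gas phase.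

Now free energy, the quantity the barrier question is about. On the geometries optimised at B3LYP-D3(BJ)/def2-SVP, the saddle point's and those of the minima on both sides, the barrier in free energy (low modes after Grimme, 1 atm) above the separated molecules in the gas phase comes to 26.1 kcal/mol at B3LYP-D3(BJ)/def2-SVP, 30.6 kcal/mol at M06-2X/6-311+G(d,p), 30.8 kcal/mol at ωB97X-D/6-311+G(d,p), 33.7 kcal/mol at ωB97X-D/def2-TZVP and 31.7 kcal/mol at ωB97M-V/def2-TZVP. The blind forecast of 29.0 kcal/mol for the barrier in free energy (low modes after Grimme, 1 atm) above the separated molecules at ωB97M-V/def2-TZVP//B3LYP-D3(BJ)/def2-SVP in the gas phase came out 2.7 kcal/mol too low. For the step from end to end, the calculation has a -10.4 kcal/mol reaction energy in free energy (low modes after Grimme, 1 atm) between the separate, relaxed molecules of the two sides at ωB97M-V/def2-TZVP//B3LYP-D3(BJ)/def2-SVP in the gas phase.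

Next come the two forming bonds, one at a time. The optimised structure has N5-C2 measuring 2.10 Å at the transition state. The forecast of 2.30 Å for N5-C2 came out 0.20 Å too long. The second new bond shows N9-C1 measuring 2.17 Å. The forecast of 2.12 Å for N9-C1 came out 0.05 Å too short, which counts as a hit. Side by side, N5-C2 at the transition state, 2.10 Å, is shorter than N9-C1, 2.17 Å. The forecast that N9-C1 would be the shorter bond does not hold.

How much of each bond is there at the saddle point? The charges are IAO charges and the bond orders are of Wiberg's kind, in the IAO basis, at B3LYP-D3(BJ)/def2-SVP. The bond order of N5-C2 at the transition state, 0.36, and that of N9-C1, 0.34, are about the same. N5-C2 has covered 38% of the way to its product bond order at the transition state, and N9-C1 has covered 35% of the way to its product bond order. The two forming bonds have made 36% of their change in bond order on average. At the transition state, N5-C2 and N9-C1 are about equally far along, with a synchronicity of 0.96 at the transition state.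

That leaves the place of the saddle point on the path. The blind forecast that the transition state would be central does not hold: the transition state is early.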